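`c1c(ccc(c1)/[C:2](=[NH+:5]/c1sccc1C(=O)NCc1ccccc1)C)F.[c:1]1([cH:7]cc[nH:9]1)C.P([O-])(Oc1ccccc1)(=O)Oc1ccccc1`

What does it cost to bond C7 of the pyrrole ring to the iminium carbon C2? Here is the step as drawn: `c1c(ccc(c1)/[C:2](=[NH+:5]/c1sccc1C(=O)NCc1ccccc1)C)F.[c:1]1([cH:7]cc[nH:9]1)C.P([O-])(Oc1ccccc1)(=O)Oc1ccccc1>>C1[NH+:9]=[C:1]([C@@H:7](C=1)[C@:2](c1ccc(F)cc1)(C)[NH:5]c1sccc1C(NCc1ccccc1)=O)C.O(c1ccccc1)P(Oc1ccccc1)([O-])=O`. What happens here is an addition of an indole or pyrrole to an iminium ion, with a phosphate beside both.

Reading the structures: one bond forms, C2-C7, and none breaks outright. C2 carries a methyl group, a fluorophenyl ring and N5. N5 carries a hydrogen, the positive charge and a thiophene ring, and the ring carbon next to that attachment bears a benzyl amide group. On the other partner, C7 is a ring carbon with one hydrogen, bonded to C1. C1 carries the methyl group and is bonded to the ring nitrogen N9.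

Now compare the product. C2-N5 becomes a single bond, C7-C1 turns into a single bond, and C1-N9 turns into a double bond. The positive charge now stands on N9, and C7 holds both its hydrogen and the new bond to C2. The pyrrole ring has lost its drawn aromatic pattern. The diphenyl phosphate is drawn the same on both sides, with no bond to it forming or breaking.

How long is C2-C7 in the transition structure? The optimised structure has C2-C7 at 2.03 Å in the transition structure. For comparison, the computation shows a C2-C7 length of 1.61 Å at the path's product end.

A note for later: bond orders are Wiberg's, computed with GFN2-xTB. How far has each bond changed in that one picture? The new bond comes with a bond order of 0.44 for C2-C7 at the saddle point. On the iminium side there is a bond order of 1.23 for C2-N5. The pyrrole ring carries a bond order of 1.21 for C7-C1 and a bond order of 1.44 for C1-N9.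

Now the energies. Convention for these notes: the zero is the reactant-side minimum, with gas-phase electronic energy, unless noted; in that minimum the molecules form one complex. The neural network potential OrbMol v2 gave energies and coordinates.

How high is the climb? The step comes out with a 23.3 kcal/mol barrier. And the product side? Next comes a reaction energy of 17.0 kcal/mol from one end of the path to the other, where the products lie together as an ion pair. A single starting conformer underlies the barrier. The potential mimics ωB97M-V in def2-TZVPD. To agree with DFT on similar steps, the energy of the saddle point was raised by four tenths of a kcal/mol.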